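`CO[CH:3]=[CH2:4].CC(C)[C:5](=[O:9])[O:2][OH:10]`

C3 carries a methoxy group and is doubly bonded to C4, a methylene end. In the second molecule, O10 is the terminal oxygen of a chain of two oxygens: it holds H10 and is bonded to O2. O2 sits on C5, which also bears the carbonyl oxygen O9 and an isopropyl group. The reaction as drawn is `CO[CH:3]=[CH2:4].CC(C)[C:5](=[O:9])[O:2][OH:10]>>CO[C@H:3]1[CH2:4][O:10]1.CC(C)[C:5]([OH:9])=[O:2]`.

Which bonds have to change? O10-O2 breaks and O10-H10 breaks. C3-O10 and C4-O10 form, and the product holds a three-membered ring of C3, C4 and O10. H10-O9 forms as well. C4-C3 drops to a single bond, O2-C5 rises to a double bond and C5-O9 drops to a single bond. The step drawn here, read from left to right, is an epoxidation of an alkene by a peracid (the Prilezhaev reaction).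

The saddle point and the minima on both sides were optimised at B3LYP-D3(BJ)/def2-SVP, and every other level here is a single point on those geometries. How high is the barrier at the level of the geometry, and what is the energy of the whole step?

Here energies are given in electronic energy at B3LYP-D3(BJ)/def2-SVP in the gas phase and a barrier is counted from the separated molecules, unless something else is named. The calculation finds a barrier of 9.2 kcal/mol above the separated molecules, in electronic energy at B3LYP-D3(BJ)/def2-SVP in the gas phase. The step as a whole has a reaction energy that comes to -46.6 kcal/mol between the separate, relaxed molecules of the two sides, in electronic energy at B3LYP-D3(BJ)/def2-SVP in the gas phase.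

What comes out when the basis set alone is changed? On those geometries the calculation yields a barrier of 10.9 kcal/mol above the separated molecules, in electronic energy at B3LYP-D3(BJ)/def2-TZVP//B3LYP-D3(BJ)/def2-SVP in the gas phase. Its energy for the step is a reaction energy that comes to -44.0 kcal/mol between the separate, relaxed molecules of the two sides, in electronic energy at B3LYP-D3(BJ)/def2-TZVP//B3LYP-D3(BJ)/def2-SVP in the gas phase. Set against B3LYP-D3(BJ)/def2-SVP, B3LYP-D3(BJ)/def2-TZVP//B3LYP-D3(BJ)/def2-SVP raises the barrier, counted from the separated molecules, by 1.7 kcal/mol; both barriers are in electronic energy in the gas phase.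

What does a second functional give on the basis set of the geometry's level? The saddle point now stands at a barrier of 13.2 kcal/mol above the separated molecules, in electronic energy at PBE0-D3(BJ)/def2-SVP//B3LYP-D3(BJ)/def2-SVP in the gas phase. For the step there is a reaction energy that comes to -51.9 kcal/mol between the separate, relaxed molecules of the two sides, in electronic energy at PBE0-D3(BJ)/def2-SVP//B3LYP-D3(BJ)/def2-SVP in the gas phase. Set against B3LYP-D3(BJ)/def2-SVP, PBE0-D3(BJ)/def2-SVP//B3LYP-D3(BJ)/def2-SVP raises the barrier, counted from the separated molecules, by 4.0 kcal/mol; both barriers are in electronic energy in the gas phase.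

And that second functional on the other basis set? On the same geometries the calculation has a barrier of 14.9 kcal/mol above the separated molecules, in electronic energy at PBE0-D3(BJ)/def2-TZVP//B3LYP-D3(BJ)/def2-SVP in the gas phase, and the step shows a reaction energy that comes to -49.2 kcal/mol between the separate, relaxed molecules of the two sides, in electronic energy at PBE0-D3(BJ)/def2-TZVP//B3LYP-D3(BJ)/def2-SVP in the gas phase. Set against B3LYP-D3(BJ)/def2-SVP, PBE0-D3(BJ)/def2-TZVP//B3LYP-D3(BJ)/def2-SVP raises the barrier, counted from the separated molecules, by 5.7 kcal/mol; both barriers are in electronic energy in the gas phase.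

One level remains, M06-2X/def2-TZVP, a third functional. What barrier and what energy for the step does it give on these geometries? On those geometries it comes out with a barrier of 25.5 kcal/mol above the separated molecules, in electronic energy at M06-2X/def2-TZVP//B3LYP-D3(BJ)/def2-SVP in the gas phase. The two sides of the step stand apart by a reaction energy that comes to -51.8 kcal/mol between the separate, relaxed molecules of the two sides, in electronic energy at M06-2X/def2-TZVP//B3LYP-D3(BJ)/def2-SVP in the gas phase. Set against B3LYP-D3(BJ)/def2-SVP, M06-2X/def2-TZVP//B3LYP-D3(BJ)/def2-SVP raises the barrier, counted from the separated molecules, by 16.3 kcal/mol; both barriers are in electronic energy in the gas phase. Outside that comparison, ωB97M-V/def2-TZVP, which benchmarks usually find more accurate, gives this step a barrier of 21.9 kcal/mol on the same geometries. ωB97M-V/def2-TZVP also gives this step a reaction energy of -48.7 kcal/mol, though there it is not clearly the better level.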